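`C=C/[CH:4]=[CH:7]\[CH:5]=[CH:9]/[CH2:3]OC(F)(F)F>>C=C[CH2:4]/[CH:7]=[CH:5]\[CH:9]=[CH:3]\OC(F)(F)F`

`C=C/[CH:4]=[CH:7]\[CH:5]=[CH:9]/[CH2:3]C1CCC1>>C=C[CH2:4]/[CH:7]=[CH:5]\[CH:9]=[CH:3]\C1CCC1`

The two reactions shown share their class: either one, taken from left to right as drawn, is a [1,5]-sigmatropic hydrogen shift.

The single change between the two structures is the group on C3: a trifluoromethoxy group, joined through its oxygen, in the trifluoromethoxy member, and a cyclobutyl group, a four-membered carbon ring joined through one ring carbon, in the cyclobutyl member. The left-hand side of each reaction is an open chain of seven carbons with three double bonds: one at the unlabelled end, one between C4 and C7, and one between C5 and C9. C3 stands at the other end of the chain and carries the group, H3 and a second hydrogen. The right-hand side of each reaction is an isomer of that chain, with two hydrogens on C4, H3 among them. The changes are the same in both members. H3-C4 forms and H3-C3 breaks. C5-C7 rises to a double bond, and C3-C9 rises to a double bond. C7-C4 drops to a single bond, and C9-C5 drops to a single bond. The group sits on C3 on both sides, directly on an atom whose bonds change: on the left C3 is a saturated carbon bonded to H3, and on the right it is a double-bonded carbon joined to C9 and bearing one hydrogen.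

Only the medium changes; the reaction energies stay electronic and at B3LYP-D3(BJ)/def2-SVP; lower means more negative or less positive, and a lower member is named only where the two differ by more than 1.0 kcal/mol; reactants and products keep their gas-phase structures, and the solvent model is applied to these in a single-point calculation; for both members the reaction energy is taken between the reactant and the product, each at its lowest located minimum, right-hand side less left-hand side.

In the gas phase the trifluoromethoxy member shows a reaction energy of 5.2 kcal/mol, the cyclobutyl member one of 4.9 kcal/mol: a difference of 0.3 kcal/mol, too close to call.

The reaction energies in a conductor-like polarizable continuum model of acetonitrile are 6.4 kcal/mol (the trifluoromethoxy member) and 5.0 kcal/mol (the cyclobutyl member), so that the cyclobutyl member lies 1.4 kcal/mol lower.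

Run the cyclobutyl member's reaction forwards and the trifluoromethoxy member's backwards, on paper: the energy of that exchange is the cyclobutyl member's reaction energy less the trifluoromethoxy member's.

The trifluoromethoxy member's reaction energy shifts by +1.2 kcal/mol between the gas phase and the conductor-like model of acetonitrile; the cyclobutyl member's shifts by +0.1 kcal/mol; that takes the difference from -0.3 kcal/mol to -1.4 kcal/mol: a change of 1.1 kcal/mol.

From 137 reactions of this class 206 pairs were formed and counted: this change of medium shifts a reaction energy by 0.3 kcal/mol and the difference within a pair by 0.3 kcal/mol, median sizes; in eight pairs out of ten the difference changes by at most 0.8 kcal/mol; 120 pairs can be ranked in the gas phase, and in the conductor-like model of acetonitrile the ranking is unchanged in 91, reversed in none and lost, as too close, in 29; the pairs counted for the class include this pair.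

Given a further pair from this class, estimate the difference in the conductor-like model of acetonitrile by the one in the gas phase; eight times out of ten the two lie within 0.8 kcal/mol; in 91 of the 120 ranked pairs the lower member stays the same; for a single reaction energy the median shift, 0.3 kcal/mol, is not above the 0.3 kcal/mol by which a difference changes; what is measured is the change of medium, not the error of the continuum model.

Held against that rule, this pair's difference changes by 1.1 kcal/mol, outside the rule's 0.8 kcal/mol; no ranking can be given in the gas phase; in the conductor-like model of acetonitrile the cyclobutyl member is the lower.

How often such an estimate holds was counted on some computed cases of the class; for further cases it may hold less often.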